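Straight off the drawing, `C[N+:7](=[CH2:1])[CH-:8]/[CH:10]=[C:5](/Cl)[CH3:3]>>C[N:7]([CH3:1])/[CH:8]=[CH:10]\[C:5](Cl)=[CH2:3]`: the methyl carbon C3 sits on C5, which also carries the chlorine, and the methylene end C1 sits on N7, which also carries a methyl group. As drawn, from left to right, this step is a [1,6] shift of hydrogen from a methyl group, cis to the dipole on the far carbon of the vinyl group, to the methylene end of a vinyl azomethine ylide, giving an N-methyl-1-aminodiene. N7 bears a formal positive charge and is double-bonded to C1 and single-bonded to C8. C8 bears the formal negative charge and is joined to C10, which is double-bonded to C5. H3-C3 breaks and H3-C1 forms. C3-C5 rises to a double bond, and so does C10-C8, while C5-C10 and N7-C1 each drop to a single bond. The product has no formal charges: N7 now bears two methyl groups, and C3 is a terminal methylene on C5. Electronic energies in the gas phase, barriers from the reactant at its lowest located minimum; both levels on geometries from B3LYP-D3(BJ)/def2-SVP. Between M06-2X/def2-TZVP and ωB97M-V/def2-TZVP this step's barrier moves by -0.7 kcal/mol: from 9.5 kcal/mol to 8.8 kcal/mol. In its class the 127 steps computed alike have a median move of -0.6 kcal/mol; eight of ten are found in the span from -1.2 kcal/mol to 0.0 kcal/mol: this step lies inside that span. The ωB97M-V/def2-TZVP barrier of a next step computed alike is estimated from its M06-2X/def2-TZVP barrier by adding the class's median, and 0.6 kcal/mol is the allowance: for eight of ten or more of the counted steps the allowance was enough. Left as they are, this step's two barriers are 0.7 kcal/mol apart; after the median is added the sum, 8.9 kcal/mol, stands 0.1 kcal/mol away, within the allowance. The 127 steps counted include this step.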